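`C[O:4][C:2][CH2:5]F`

The bond to make is H5-C2 and the bond to break is H5-C5, in the reaction `C[O:4][C:2][CH2:5]F>>C[O:4]/[CH:2]=[CH:5]\F`. As drawn, from left to right, this step is a 1,2-shift of hydrogen in a singlet carbene. Start on the left of the arrow and read along the reactant. It is an open chain of five heavy atoms with no ring and no formal charge anywhere in the drawing. The chain starts at a methyl group, runs through the oxygen O4 to the carbene carbon C2, continues to C5, and ends at a fluorine. C2 is drawn with two bonds, one to O4 and one to C5, and it bears no hydrogen. C5 is a saturated carbon with four bonds: one to C2, one to the fluorine, one to H5, and one to a second hydrogen that carries no label. The molecule has five hydrogens in all, three on the methyl group and two on C5. So the fluorine sits on the carbon that gives up the hydrogen, and the methoxy group sits on the carbon that receives it. These two carbons are bonded directly to each other, so H5 has to pass from C5 to the neighbouring C2. The methyl group stays on O4, O4 stays on C2, and the fluorine stays on C5. What is new on the right of the arrow is H5-C2, and C5-C2 rises to a double bond. C2 now bears O4 and the former H5, C5 bears the fluorine and its remaining hydrogen, and O4 and the fluorine stand on the same side of that double bond. Counted from the reactant at its lowest located minimum: electronic energies, gas phase, geometries from B3LYP-D3(BJ)/def2-SVP throughout. The barrier of this step: 18.2 kcal/mol at B3LYP/def2-SVP; 18.3 kcal/mol at B3LYP-D3(BJ)/def2-SVP; the move, +0.1 kcal/mol. The class's own record, 117 steps computed alike: a median move of +0.3 kcal/mol, eight of ten from 0.0 kcal/mol to +1.3 kcal/mol: this step lies inside that span. Between B3LYP/def2-SVP and B3LYP-D3(BJ)/def2-SVP the class's median move is small, +0.3 kcal/mol: on a next step of this class computed alike it is the allowance that counts: 1.0 kcal/mol around the barrier at B3LYP/def2-SVP with the median added, as in eight of ten or more of these steps. This step's own sum, 18.5 kcal/mol, misses its barrier at B3LYP-D3(BJ)/def2-SVP by 0.2 kcal/mol: within the allowance; without the median added the miss is 0.1 kcal/mol; this step is itself among the 117 steps counted.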